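`[CH3:9][OH:7].CC(C)(C)C/[CH:3]=[N:5]/C>>[CH2:9]=[O:7].CC(C)(C)C[CH2:3][NH:5]C`

`[CH3:9][OH:7].COC(C/[CH:3]=[N:5]/C)OC>>[CH2:9]=[O:7].COC(C[CH2:3][NH:5]C)OC`

The two reactions shown share their class: either one, taken from left to right as drawn, is an uncatalysed transfer of two hydrogens from an alcohol to an imine.

The tert-butyl member and the dimethoxymethyl member share methanol on the left-hand side and formaldehyde on the right-hand side. The second molecule on the left-hand side of each member is an imine, with a methyl group on N5 and a methylene carbon on C3. Its counterpart on the right-hand side is a secondary amine, in which N5 bears one hydrogen and C3 bears two. In both members the right-hand side has two bonds that the left-hand side lacks, H9-C3 and H7-N5, and two bonds of the left-hand side are gone, H9-C9 and O7-H7. C9-O7 rises to a double bond, and C3-N5 drops to a single bond. The one group that is changed stands on the methylene carbon attached to C3: in the tert-butyl member, a central carbon with three methyl groups; in the dimethoxymethyl member, a central carbon with one hydrogen and two methoxy groups. On both sides of each reaction this group sits further off, with that methylene carbon between it and C3, and with the methylene carbon and C3 between it and N5.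

A difference of 1.0 kcal/mol or less is too close to call; above that, the lower reaction energy is the more negative or less positive one; either member's reaction energy is a difference between the separate, relaxed molecules of the two sides: right-hand side less left-hand side; the same structures, those optimised at B3LYP-D3(BJ)/def2-SVP, are used at both levels; only the level changes; the reaction energies stay electronic and in the gas phase.

The tert-butyl member has a reaction energy of 0.0 kcal/mol at B3LYP-D3(BJ)/def2-SVP, the dimethoxymethyl member one of -1.6 kcal/mol: the dimethoxymethyl member is lower in reaction energy by 1.6 kcal/mol.

For the reaction energy at ωB97M-V/def2-TZVP the calculation returns 2.5 kcal/mol for the tert-butyl member and 0.6 kcal/mol for the dimethoxymethyl member: a difference of 1.9 kcal/mol, and the dimethoxymethyl member lies lower.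

Subtracting the tert-butyl member's reaction energy from the dimethoxymethyl member's gives the energy of a formal exchange: the dimethoxymethyl member's reaction forwards, the tert-butyl member's backwards.

The shifts from B3LYP-D3(BJ)/def2-SVP to ωB97M-V/def2-TZVP are +2.5 kcal/mol (the tert-butyl member) and +2.2 kcal/mol (the dimethoxymethyl member); with its sign, the difference is -1.6 kcal/mol before and -1.9 kcal/mol after the change, 0.3 kcal/mol apart.

For this class the count runs over 169 pairs, which draw on 157 reactions: a reaction energy shifts by 1.7 kcal/mol in the median, a difference by 0.7 kcal/mol (sizes only); eight in ten differences change by 1.5 kcal/mol at most; for the 113 pairs that can be ranked at B3LYP-D3(BJ)/def2-SVP, the ranking at ωB97M-V/def2-TZVP is the same in 108, reversed in none and too close to call in 5; this pair is one of the pairs counted for the class.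

In the case of one more pair from this class, no correction is applied: the difference at B3LYP-D3(BJ)/def2-SVP is taken over at ωB97M-V/def2-TZVP, and eight times out of ten that misses by 1.5 kcal/mol or less; in 108 of the 113 ranked pairs the lower member stays the same; single reaction energies are shifted at least twice as much, 1.7 kcal/mol against 0.7 kcal/mol in the median; agreement between the two settings is counted; the accuracy of either level is a separate matter.

This pair's own difference changes by 0.3 kcal/mol between the two settings, within the rule's 1.5 kcal/mol; the dimethoxymethyl member stays the lower member, at B3LYP-D3(BJ)/def2-SVP and at ωB97M-V/def2-TZVP.

How often such an estimate holds was counted on some computed cases of the class; for further cases it may hold less often.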